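`Br[C:2]#[N+:1][O-:7].C/[CH:3]=[N:8]/C`

Two bonds have to be made, C2-N8 and O7-C3, and none has to be broken outright: you can read both facts off `Br[C:2]#[N+:1][O-:7].C/[CH:3]=[N:8]/C>>C[C@@H:3]1[O:7][N:1]=[C:2](Br)[N:8]1C`. As drawn, from left to right, this step is a 1,3-dipolar cycloaddition of a nitrile oxide to an imine.

What are you looking at on the left of the arrow? Take the nitrile oxide `[O-:7][N+:1]#[C:2]Br`. Its chain runs from bromine to C2, from C2 by a triple bond to N1, and from N1 to O7. N1 carries the formal positive charge and O7 the formal negative charge, and bromine is the one substituent on this molecule. Now the imine `C/[CH:3]=[N:8]/C`. C3 and N8 are joined by a double bond, C3 carries a methyl group and a hydrogen, and N8 carries a methyl group.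

Which atom goes to which? N8 bonds to C2, and C3 bonds to O7. What happens to the bonds already there? C2-N1 drops to a double bond, and N8-C3 drops to a single bond. The link between O7 and N1 is drawn single on both sides of the arrow. At the saddle point the reacting atoms C2, N1, O7, C3 and N8 form a ring of five atoms.

What is new in the product `C[C@@H:3]1[O:7][N:1]=[C:2](Br)[N:8]1C`? It is a neutral five-membered ring, closed by the two new bonds. C2 now bears bromine, N1 and N8; N8 bears its methyl group, C2 and C3; C3 bears its methyl group, its hydrogen, O7 and N8, and is drawn as a defined stereocentre.

Counted from the separated molecules: electronic energies, gas phase, geometries from B3LYP-D3(BJ)/def2-SVP throughout. Between B3LYP/def2-SVP and B3LYP-D3(BJ)/def2-SVP this step's barrier moves by -6.8 kcal/mol: from 11.4 kcal/mol to 4.6 kcal/mol. Of its class 50 steps are computed alike: for them that move has a median of -7.6 kcal/mol, and eight of ten lie between -9.2 kcal/mol and -5.6 kcal/mol: this step lies inside that span. A next step of this class computed alike: its barrier at B3LYP/def2-SVP plus the class's median, give or take 2.0 kcal/mol, is what to expect at B3LYP-D3(BJ)/def2-SVP: it held in eight of ten or more of these steps. On this step itself 11.4 kcal/mol with the median added gives 3.8 kcal/mol, 0.8 kcal/mol from the 4.6 kcal/mol at B3LYP-D3(BJ)/def2-SVP: within that allowance; with nothing added the two barriers lie 6.8 kcal/mol apart; this step is itself among the 50 steps counted.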